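Student: If a paper quotes one barrier for this rearrangement, how high is that barrier at other levels of theory?

Let us start with the bonds, read from the labelled reaction `C[Si](C)(C)C/[CH:9]=[CH:2]\[CH2:3][O:6][CH:7]=[CH2:8]>>C[Si](C)(C)C[C@H:9]([CH2:8][CH:7]=[O:6])[CH:2]=[CH2:3]`. One bond forms, C8-C9, between the methylene end of the vinyl ether and the alkene carbon that carries the silylmethyl group. One bond breaks, O6-C3, the link between the ether oxygen and the allylic methylene. The other four reacting bonds change their order in the drawing. C7-O6 rises to a double bond and becomes the aldehyde carbonyl. C3-C2 rises to a double bond and becomes the terminal vinyl group of the product. C8-C7 drops to a single bond. C2-C9 drops to a single bond. The reactant `[CH2:8]=[CH:7][O:6][CH2:3]/[CH:2]=[CH:9]\C[Si](C)(C)C` is an open chain, and the product `[CH2:3]=[CH:2][C@@H:9]([CH2:8][CH:7]=[O:6])C[Si](C)(C)C` is an open chain as well, now with a stereocentre at C9.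

At the saddle point the reacting atoms C9, C2, C3, O6, C7 and C8 form a ring of six atoms, and its shape in the optimised structure is a boat.

Now to your question. The saddle point and the minima on both sides were optimised once, and every other level is a single point on those structures. What does each level make of the climb from reactant to saddle point? What does each make of the energy of reaction? By how much does each of the other levels differ from the geometry's own? Before any energy, the convention: the level is B3LYP-D3(BJ)/def2-SVP in the gas phase and the energies are given in electronic energy, unless something else is named; a barrier is counted from the reactant at its lowest located minimum.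

Barriers come before anything else, and here with the saddle point and the minima on both sides kept as optimised at B3LYP-D3(BJ)/def2-SVP, the barrier in electronic energy above the reactant at its lowest located minimum in the gas phase comes to 33.1 kcal/mol at B3LYP-D3(BJ)/def2-SVP, 41.3 kcal/mol at M06-2X/6-31G(d) and 37.9 kcal/mol at ωB97X-D/6-311+G(d,p).

The reaction energies deserve a paragraph of their own. For the geometry's own level the calculation finds a reaction energy in electronic energy between the separate, relaxed molecules of the two sides at B3LYP-D3(BJ)/def2-SVP in the gas phase that comes to -11.8 kcal/mol. The next single point yields a reaction energy in electronic energy between the separate, relaxed molecules of the two sides at M06-2X/6-31G(d)//B3LYP-D3(BJ)/def2-SVP in the gas phase that comes to -12.1 kcal/mol. The remaining one yields a reaction energy in electronic energy between the separate, relaxed molecules of the two sides at ωB97X-D/6-311+G(d,p)//B3LYP-D3(BJ)/def2-SVP in the gas phase that comes to -15.4 kcal/mol.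

Only now the shifts in the barrier, in the same order of levels. To begin, set against B3LYP-D3(BJ)/def2-SVP, M06-2X/6-31G(d)//B3LYP-D3(BJ)/def2-SVP raises the barrier, counted from the reactant at its lowest located minimum, by 8.2 kcal/mol, both in electronic energy in the gas phase. Then, set against B3LYP-D3(BJ)/def2-SVP, ωB97X-D/6-311+G(d,p)//B3LYP-D3(BJ)/def2-SVP raises the barrier, counted from the reactant at its lowest located minimum, by 4.7 kcal/mol, both in electronic energy in the gas phase.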